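`[RhH2+:1]<-1<-2(<-[P:2](C)(C)c3c([P:4]2(C)C)cccc3)(<-[CH2:3]=[CH:6]1C[C@@H]([C@H]1CC[C@@H]2[C@]1(C(=C)C(=O)C2)O)O)<-[OH]C>>[RhH+:1]<-1(<-[P:2](C)(C)c2ccccc2[P:4]1(C)C)([C@@H:6]([CH3:3])C[C@@H]([C@H]1CC[C@H]2CC(=O)C([C@@]12O)=C)O)<-[OH]C`

Start at the methylene group at the far end of the drawing. It hangs from a five-membered ring, on the carbon next to a ketone. That ring shares a bond with a second five-membered ring, and one of the fusion carbons carries a hydroxyl group. The second ring bears a chain: a carbon with its own hydroxyl group, then a methylene group, then C6, doubly bonded to the end carbon C3. C6 and C3 sit side-on on Rh1, which also holds H1 and another hydride. P2 and P4 lie in a five-membered ring with Rh1. The energies and geometries were taken from OrbMol v2, which is a neural network potential. The ligands of Rh1 at the start include bis(dimethylphosphino)benzene and methanol. The step is a hydride shift from a cationic rhodium dihydride to the end carbon of a bound alkene. C3-H1 forms, and Rh1-H1 and Rh1-C3 pass into an agostic contact. In the end drawing C3 is a methyl group and C6 sits on Rh1 by a single bond, while the ketone, the ring methylene group and both hydroxyl groups stay as drawn.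

Does the alkene have to turn before H1 can leave the metal? The alkene starts lined up with the bond from Rh1 to H1, so no turn is in the barrier. How many ligand arrangements enter the study? One arrangement of the ligands was computed. What charge does the whole carry, and what stands beside it? The whole carries a single positive charge, and no counterion was included. Where does H1 rest at the end? At the end H1 and C3 are held by Rh1 in an agostic contact, which the drawing omits.

Now follow the shape through the three points. What happens to the alkene bond C6-C3? C6-C3 is 1.37 Å in the starting form, 1.42 Å at the top of the barrier and 1.49 Å in the final form. How does the metal let go of the moving atoms? Rh1-H1 runs from 1.58 Å in the starting form to 1.63 Å at the top of the barrier and to 1.84 Å in the final form. In the starting form Rh1-C3 is 2.27 Å, at the top of the barrier 2.25 Å, in the final form 2.31 Å. What does the other alkene carbon do? At the top of the barrier Rh1-C6 is 2.15 Å, in the final form 2.06 Å. And the two phosphorus atoms? Rh1-P4 moves from 2.34 Å in the starting form to 2.29 Å at the top of the barrier and to 2.22 Å in the final form. At the top of the barrier Rh1-P2 reads 2.30 Å; it is 2.25 Å in the starting form and 2.35 Å in the final form. What of the new bond itself? In the final form C3-H1 stands at 1.19 Å. The saddle-point length of C3-H1 is left out, as the method fixes it less well.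

Now the energies. OrbMol v2 imitates ωB97M-V/def2-TZVPD; a small network trained at this level on similar steps corrected the electronic energies. The electronic energies contain no zero-point energy, while a hydrogen moves in this step. Gas-phase electronic energy is meant, measured from the first minimum. The step climbs a barrier that comes to 5.1 kcal/mol. The path started from one starting conformer. End minus start is 0.4 kcal/mol, too little to call one the lower.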